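Here is the step on the board: `COC(=O)[N-:8][N+:2](C)=[CH2:5].C[C:4]#[C:1]CC#N>>COC(=O)[N:8]1[N:2](C)[CH2:5][C:1](CC#N)=[C:4]1C`. The forecaster pictured the anionic nitrogen N8 and the carbon C5 as the two termini of a dipole, ready to add across the triple bond. As drawn, from left to right, this step is a 1,3-dipolar cycloaddition of an azomethine imine to an alkyne. Partner A is `[CH2:5]=[N+:2](C)[N-:8]C(=O)OC`, which bears N2, C5 and N8, and partner B is `C[C:4]#[C:1]CC#N`, which bears C1 and C4.

Read the drawing with me. Two bonds form, C5-C1 and N8-C4, and the product is a five-membered ring. The ester group sits on N8, the methyl group on C4, and the cyanomethyl arm on C1.

Which of the two new bonds should be the shorter at the transition state? The forecaster reasoned that the ester group would pull electron density away from N8 and make it a poorer nucleophile. It reasoned that this would restrain the N8-C4 bond. The forecaster thought of C5 as the electrophilic end, and it expected the cyano group to leave C1 slightly poorer in electrons. The forecaster concluded that C5-C1 should be somewhat shorter than N8-C4, but that the difference should stay moderate. It reasoned that both termini should be reactive and that the alkyne should have no strong polarizing group.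

How high should the climb be? The forecaster judged an unactivated internal alkyne to be a sluggish partner. It reasoned that the methyl group would add to the cost of the approach.

And where should the transition state sit along the path? The forecaster pictured the alkyne only partly bent toward its product shape, with the forming bonds still well beyond their final lengths. It concluded that the transition state should sit centrally between complex and product.

Now turn to the calculation. It locates the saddle point with a single imaginary frequency of 349i cm-1. The path has a single stage. Energies need a convention before you can compare anything. Here the level is ωB97M-V/def2-TZVP//B3LYP-D3(BJ)/def2-SVP in the gas phase, energies are told in electronic energy and a barrier is measured from the complex of the two partners, save where something else is named.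

How high is the climb? The computed path has a barrier of 13.9 kcal/mol above the complex of the two partners, in electronic energy at ωB97M-V/def2-TZVP//B3LYP-D3(BJ)/def2-SVP in the gas phase. The blind forecast of 19.5 kcal/mol for the barrier in electronic energy above the complex of the two partners at ωB97M-V/def2-TZVP//B3LYP-D3(BJ)/def2-SVP in the gas phase was 5.6 kcal/mol too high.

And what lies beyond the saddle point? Next comes a reaction energy that comes to -61.4 kcal/mol between the minima at the two ends of the path, in electronic energy at ωB97M-V/def2-TZVP//B3LYP-D3(BJ)/def2-SVP in the gas phase.

What does it cost each molecule to take on its saddle-point shape? The electronic distortion energy of partner A at B3LYP-D3(BJ)/def2-SVP in the gas phase, 13.5 kcal/mol, is larger than that of partner B, 11.0 kcal/mol. And what do the two distorted molecules get back from each other? The calculation has an electronic interaction energy of -22.6 kcal/mol between the two distorted partners at the transition state at B3LYP-D3(BJ)/def2-SVP in the gas phase.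

Which orbital pair stands closer in energy? The gap from the HOMO of partner B to the LUMO of partner A at B3LYP-D3(BJ)/def2-SVP, 6.0 eV, is smaller than the gap from the HOMO of partner A to the LUMO of partner B at B3LYP-D3(BJ)/def2-SVP, 6.5 eV.

Now look at the two forming bonds themselves. The optimised structure has C5-C1 at 2.22 Å at the transition state. The forecast of 2.25 Å for C5-C1 was 0.03 Å too long, which counts as a hit. The other forming bond comes in with N8-C4 at 2.41 Å. The forecast of 2.38 Å for N8-C4 was 0.03 Å too short, which counts as a hit. For comparison, the product has C5-C1 at 1.51 Å at the product end of the path and N8-C4 at 1.42 Å. What moves over the saddle point? C5-C1 makes up 71% of the stretching of the two forming bonds in the imaginary mode, and N8-C4 makes up 29% of the stretching of the two forming bonds in the imaginary mode.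

One definition comes in here: by bond order is meant the Wiberg bond order in the IAO basis, by charge the IAO charge, at B3LYP-D3(BJ)/def2-SVP. Does charge pass between the molecules? Partner A has given up 0.03 e of charge at the transition state, and partner B has taken up 0.03 e of charge at the transition state.

How far have the bonds come? The bond order of C5-C1 at the transition state, 0.31, is larger than that of N8-C4, 0.21. The two drawn multiple bonds appear as C5-N2 with a bond order of 1.42 at the transition state and C1-C4 with a bond order of 2.47. In terms of progress, C5-C1 has made 30% of its change in bond order, and N8-C4 has made 19% of its change in bond order. On average the two forming bonds stand at 25% of their change in bond order. The blind forecast that the transition state would be central does not hold: this is an early transition state.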